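I take the bonds that have to change in `CCOC(=O)[C@H:4]1[CH:8]=[N:5][CH2:7]1>>CCOC(=O)/[CH:4]=[CH:8]\[N:5]=[CH2:7]`. C4-C7 breaks. C4-C8 rises to a double bond. C8-N5 drops to a single bond. N5-C7 rises to a double bond. That is the whole list, and I commit to it.

Now I read the reactant. It is a four-membered ring with one nitrogen in it. C4 carries the ester group and one hydrogen, and it is a stereocentre as drawn. C8 carries one hydrogen and is double-bonded to N5. C7 is a methylene, joined to N5 and to C4. So cutting C4-C7 opens the ring to a chain.

Now the product. The chain runs from the ester group through C4, C8 and N5 to C7. C4 and C8 are double-bonded. N5 and C7 are double-bonded, and C7 is a methylene end. The double bond at C4-C8 is drawn cis, with the ester group and N5 on one side. C4 is a stereocentre no longer. The ethyl part of the ester stands on no list of mine, so I leave it alone.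

The step drawn here, read from left to right, is a four-electron ring opening of a 1-azetine.

I fix my terms for the walk along the path: energies are given in electronic energy at B3LYP-D3(BJ)/def2-SVP in the gas phase, unless something else is named, and a barrier is counted from the minimum at the reactant end of the path, and the bond orders are of Wiberg's kind, in the IAO basis.

I start from the reactant end and watch C4-C7, the one bond that breaks. In the calculation, at 23% of the stretch of the path in which the bonds change the electronic energy at B3LYP-D3(BJ)/def2-SVP in the gas phase is 24.4 kcal/mol above the minimum at the reactant end of the path, with C4-C7 at 1.95 Å (bond order 0.77).

Where does the transition state lie? The transition state lies at 42% of the stretch of the path in which the bonds change. Judged by how far the bond changes have come, the transition state is central.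

How high is that saddle point? The calculation gives a barrier of 31.6 kcal/mol in electronic energy above the minimum at the reactant end of the path at B3LYP-D3(BJ)/def2-SVP in the gas phase. Beside it stands a barrier of 35.6 kcal/mol in electronic energy above the minimum at the reactant end of the path at ωB97M-V/def2-TZVP//B3LYP-D3(BJ)/def2-SVP in the gas phase.

Where does C4-C7 reach the middle of its change? C4-C7 reaches half of its change at 44% of the stretch of the path in which the bonds change.

How many stages does the path have? The path runs in one stage.

On the other side of the saddle point I look at C4-C7 again. The calculation has it that at 76% of the stretch of the path in which the bonds change the electronic energy at B3LYP-D3(BJ)/def2-SVP in the gas phase is 14.2 kcal/mol above the minimum at the reactant end of the path, with C4-C7 at 2.48 Å (bond order 0.16).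

The point at 76% of that stretch is not the path's end: its energy stands 23.0 kcal/mol above the minimum at the product end of the path. The calculation gives a -8.8 kcal/mol reaction energy in electronic energy between the minima at the two ends of the path at B3LYP-D3(BJ)/def2-SVP in the gas phase.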